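On seeing `C1C([C@H](n2c(CC)nc3c(-c4ccc(OC)nc4C)cc[n:7]c23)C)C1.[Br:2][CH2:9]C=C>>C[C@@H](n1c2c(nc1CC)c(cc[n+:7]2[CH2:9]C=C)-c1c(C)nc(cc1)OC)C1CC1.[Br-:2]`, the forecaster thought first of the lone pair on N7.

The change drawn is a displacement of halide from an alkyl halide by a pyridine-type nitrogen.

Two bonds change here: N7-C9 forms and C9-Br2 breaks. C9 is the methylene carbon of the allyl bromide, next to the vinyl group. In the product N7 bears a formal positive charge and bromide is the anion.

How high should the barrier be? The forecaster pictured the lone pair attacking C9 from the back and expelling bromide. It reasoned that two neutral molecules would have to become a cation and an anion. The forecaster expected the vinyl group to make C9 a good electrophile and bromide to be a good leaving group. It reasoned that the fused imidazole ring should make N7 fairly basic. It also expected the large substrate to spread the positive charge and to attract the departing bromide. Against this, the forecaster judged that the branched group bearing the cyclopropyl ring would hinder one side of the approach. From these features the forecaster inferred one figure for the barrier.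

What should the transition state look like? The forecaster reasoned that it should lie late because the charges would have to separate. It expected C9-Br2 to be stretched beyond its normal length. The forming N7-C9 bond should be fairly short but should remain longer than a finished bond.

Now the calculation. Counting starts at the isolated molecules, with gas-phase electronic energy, where nothing else is named.

A neural network potential named OrbMol v2 produced the energies and structures.

What is the barrier? The reactants face a barrier of 30.3 kcal/mol. The blind forecast of 15.0 kcal/mol for the barrier proved 15.3 kcal/mol too low. The path was traced from a single starting conformer.

GFN2-xTB gave both the charges and the Wiberg bond orders. What do the two changing bonds look like at the saddle point? The saddle point carries an N7-C9 bond order of 0.37 in the transition structure and a C9-Br2 bond order of 0.42.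

What has become of the breaking bond? The allyl bromide has a C9-Br2 separation of 1.96 Å at the reactant end. The saddle point shows a C9-Br2 distance of 2.58 Å in the transition state. The forecast of 2.50 Å for C9-Br2 was 0.08 Å too short.

And the forming bond? The product carries N7-C9 of length 1.48 Å at the path's end. The saddle point shows N7-C9 measuring 1.96 Å in the transition structure. The guess of 2.05 Å for N7-C9 proved 0.09 Å too long. The potential was trained to match ωB97M-V in def2-TZVPD.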